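`Fc1c(F)c(F)c(/[CH:3]=[CH:2]/[CH2:4][O:5][C:1]#[N:9])c(F)c1F`

On the left, a pentafluorophenyl ring sits directly on the alkene carbon C3, and a cyanate group, oxygen O5 joined to the cyano carbon C1, sits on the methylene carbon C4 next to the alkene carbon C2: `Fc1c(F)c(F)c(/[CH:3]=[CH:2]/[CH2:4][O:5][C:1]#[N:9])c(F)c1F>>Fc1c(F)c(F)c([C@@H:3]([N:9]=[C:1]=[O:5])[CH:2]=[CH2:4])c(F)c1F`.

As drawn, from left to right, this step is a [3,3]-sigmatropic rearrangement of an allylic cyanate or thiocyanate to an isocyanate or isothiocyanate.

The starting material is a trans alkene in a three-carbon chain: C3 carries the fluorinated ring and one hydrogen, C2 carries one hydrogen, and C4 carries two hydrogens and the oxygen. Its nitrogen N9 is the end atom of the cyano group, triply bonded to C1 and bonded to nothing else. The product is an isocyanate: C3 now holds the fluorinated ring, one hydrogen, the nitrogen N9 and a vinyl group made of C2 and C4, with C4 as a terminal methylene. C3 bears four different groups and is a stereocentre, drawn as one mirror-image form.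

On the product side, N9-C3 is a new bond and O5-C4 is gone. In the carbon chain, C2-C3 drops to a single bond and C4-C2 rises to a double bond. In the cyanate part, C1-O5 rises to a double bond, and N9-C1, drawn triple on the left, is drawn double on the right. O5 is now bonded to C1 alone. The reacting atoms form a ring of six at the transition state: C3, C2, C4, O5, C1 and N9.

All energies are electronic energies in the gas phase; only the level of the energy changes: the geometries are those of B3LYP-D3(BJ)/def2-SVP; reaction energies are differences between the reactant and the product, each at its lowest located minimum. This step's reaction energy is -25.6 kcal/mol at B3LYP-D3(BJ)/def2-SVP and -23.1 kcal/mol at ωB97M-V/def2-TZVP; that is a shift of +2.5 kcal/mol. For this class (378 counted steps), the shift has a median of +5.6 kcal/mol, eight of ten from +2.3 kcal/mol to +8.8 kcal/mol; among those counted, this step lies inside that span. On a further step of the class, the class's rule gives its reaction energy at ωB97M-V/def2-TZVP as the one at B3LYP-D3(BJ)/def2-SVP plus 5.6 kcal/mol, usually to within 3.3 kcal/mol, as far as that span reaches from the median; such a margin covers the move from one level to the other and says nothing of the error left at the second. Applied to this step, the rule turns -25.6 kcal/mol into -20.0 kcal/mol (plus 5.6 kcal/mol); at ωB97M-V/def2-TZVP the calculation gives -23.1 kcal/mol, a gap of 3.1 kcal/mol, inside the margin.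

How often such an estimate holds was counted on some computed cases of the class; for further cases it may hold less often.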